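Bonds to account for in `COC[C@@H:6]1[CH:7]=[CH:9][C:4]1=O>>COC/[CH:6]=[CH:7]\[CH:9]=[C:4]=O`: C4-C6 breaks, the ring opens, and no pair of separate atoms gets joined. The change runs on through the other ring bonds: C9-C7 drops to a single bond, while C7-C6 rises to a double bond and C4-C9 rises to a double bond. The reactant is a four-membered ring ketone with one carbon-carbon double bond in the ring. Its carbonyl carbon is C4, which has C6 on one side and C9 on the other. C6 is the one saturated ring carbon, a stereocentre bearing a hydrogen and a methoxymethyl group. C7 and C9 carry one hydrogen each. The product is an open chain. C4 now bears its oxygen and C9 through two double bonds, a ketene end. C6 is now an alkene carbon and no longer a stereocentre, and the new double bond at C7-C6 is drawn in the (Z) form.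

31 reactions that we have computed ourselves make up a card (the numbers of one class's reactions, counted together) of this reaction's class: each is, as drawn, an electrocyclic ring opening of a cyclobutenone to a vinylketene; they all start from a cyclobutenone with one group or two groups at position 4 and a substituted alkyl group at position 3 or 4; for each the path counted is the one that forms the new stereogenic double bond in the (Z) form. The setting: electronic energy, ωB97M-V/def2-TZVP//B3LYP-D3(BJ)/def2-SVP, the gas phase; a barrier is measured from the minimum at the reactant end of the path. Eight of ten barriers of the card lie between 24.9 kcal/mol and 32.5 kcal/mol; the median is 30.5 kcal/mol. The card checks itself: one member is left out and estimated by the median of the rest, and so each in turn; the mean miss is 3.1 kcal/mol, and for 45% of the members the estimate comes within two kcal/mol. Without this reaction in the count the card's median, its estimate, is 30.7 kcal/mol. This reaction's own calculation finds a barrier of 27.1 kcal/mol. That lies inside the span of the card's middle eight tenths. Estimate and calculation lie 3.6 kcal/mol apart, the estimate too high; on the mean the card errs by 3.1 kcal/mol, so this miss is about as large. At the saddle point, C4-C6: between 2.09 Å and 2.18 Å in eight of ten of the card's reactions, 2.12 Å by the card's estimate, 2.12 Å in the calculation.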